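A forecaster was given the drawn structures, the list of bonds that change, and the method of the calculation to come; no energy, length or charge from that calculation was available. The step is `C[C@H](CN[CH:4]=O)[OH:3]>>C[C@@H]1CN[C:4](=O)[O:3]1.[H][H]`. The reactant `C[C@@H]([OH:3])CN[CH:4]=O` carries a hydroxyl group, O3 with H3, and a formamide group whose carbon C4 bears H4. On the product side stand the five-membered cyclic carbamate `C[C@@H]1CN[C:4](=O)[O:3]1` and dihydrogen `[H][H]`. Two bonds form, O3-C4 and H3-H4. Two bonds break, C4-H4 and O3-H3. The four reacting atoms make up a ring of four at the transition state, and the methyl-bearing stereocentre lies outside that ring.

The forecaster reasoned that all four changes belong to one transition state without an intermediate. It pictured H4 as a hydride-like hydrogen and H3 as a proton-like one. The forecaster argued that uncatalysed loss of dihydrogen should be costly, because the two hydrogens would have to approach each other while still attached to their heavy atoms. The forecaster thought that the nitrogen lone pair would ease the build-up of positive character at C4, and that the ring would close at little cost. The forecaster assumed that the two sides would lie close in energy, so it expected a transition state that is neither reactant-like nor product-like. For the lengths, the forecaster held that removing a hydride from a carbonyl carbon should demand a strong stretch of C4-H4. The stretch of O3-H3 was expected to be the smaller of the two.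

The geometry comes next. In the reactant the calculation gives C4-H4 measuring 1.10 Å in the reactant as the data set optimised it and O3-H3 measuring 0.97 Å. The saddle point shows lengths of 0.99 Å for H3-H4 and 1.74 Å for O3-C4 and 1.56 Å for C4-H4 and 1.26 Å for O3-H3 at the transition state. On the product side the calculation gives O3-C4 measuring 1.36 Å in the products as the data set optimised them together and H3-H4 measuring 0.75 Å.

How the electrons are shared in the four-membered ring is the next question, and here the charges are IAO charges and the bond orders are of Wiberg's kind, in the IAO basis, at B3LYP-D3(BJ)/def2-SVP on the data set's geometries. On how far each breaking bond has come: C4-H4 has made 65% of its change in bond order at the transition state, and O3-H3 has made 56% of its change in bond order. For the forming bonds, O3-C4 has made 48% of its change in bond order, and H3-H4 has made 40% of its change in bond order. The calculation adds that on average the four forming and breaking bonds stand at 52% of their change in bond order, with a synchronicity of 0.90 at the transition state. The charges on the two hydrogens at the saddle point come out as H4 with a charge of -0.14 e at the transition state and H3 with a charge of 0.24 e. The carbon is found as C4 with a charge of 0.30 e in the reactant as the data set optimised it, and then as C4 with a charge of 0.51 e at the transition state.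

For the energies, what follows is electronic energy at ωB97X-D3/def2-TZVP in the gas phase wherever nothing else is named, with each barrier counted from the reactant as the data set optimised it. The energies at ωB97X-D3/def2-TZVP are those of the data set of Grambow, Pattanaik and Green; the set checked that the motion of the imaginary mode fits the bonds that change and reports no path followed down from the saddle point; bond orders, charges and any energy named at B3LYP-D3(BJ)/def2-SVP are ours, on the data set's geometries. The calculation gives an 88.6 kcal/mol barrier in electronic energy at ωB97X-D3/def2-TZVP in the gas phase (above the reactant as the data set optimised it). Between the two sides it gives a reaction energy of 10.2 kcal/mol in electronic energy at ωB97X-D3/def2-TZVP in the gas phase (between the two sides as the data set optimised them). At this level the calculation puts the products further above the reactant than the forecaster had assumed. For the back reaction it gives a reverse barrier of 78.4 kcal/mol in electronic energy at ωB97X-D3/def2-TZVP in the gas phase (above the products as the data set optimised them together, as one complex).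

The verdicts go item by item. On the height: the blind forecast of 74.0 kcal/mol for the barrier in electronic energy at ωB97X-D3/def2-TZVP in the gas phase (above the reactant as the data set optimised it) came out 14.6 kcal/mol too low. On the carbon-hydrogen length: the blind forecast of 1.48 Å for C4-H4 at the transition state came out 0.08 Å too short, which counts as a hit. On the oxygen-hydrogen length: the forecast of 1.28 Å for O3-H3 came out 0.02 Å too long, which counts as a hit. On the look of the saddle point: the blind forecast that the transition state would be central holds: this is a central transition state.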